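Start with what is drawn, before any energy. Here is the cyanomethyl member: `[CH:6]#[N+:9][NH-:7].C[C:5](C)=[CH:4]CC#N>>C[C:5]1(C)[NH:7][N:9]=[CH:6][C@@H:4]1CC#N`. The dipole `[CH:6]#[N+:9][NH-:7]` has a hydrogen on carbon C6 and a hydrogen on nitrogen N7, with N9 between them. The alkene `C[C:5](C)=[CH:4]CC#N` has two methyl groups on C5, and C4 has one hydrogen and a methylene that bears a cyano group. Now swap one thing. In `C[C:5](C)=[CH:4]CC(C)C`, the alkene of the isobutyl member, that methylene bears an isopropyl group in place of the cyano group. Where does the change sit? Two bonds form, C6-C4 and N7-C5. The varied group hangs on C4, an atom that gains a bond, and the cyano and isopropyl groups themselves stand one atom out, beyond the methylene.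

Which member would you back from these drawings alone? The forecaster reasoned that this dipole would act as a nucleophile and would react faster with an electron-poorer alkene. It reasoned that the cyano group would withdraw density and lower the vacant orbital of the alkene. The isobutyl chain should offer nothing of the sort. The forecaster expected the lower barrier for the cyanomethyl member. The forecaster thought the methylene would weaken the pull of the cyano group and keep the gap small.

Now for the energies: unless something else is named, barriers are counted from the separated molecules and given in electronic energy, in the gas phase, at ωB97M-V/def2-TZVP//B3LYP-D3(BJ)/def2-SVP. The blind forecast that the cyanomethyl member would have the lower barrier holds: the barrier in electronic energy above the separated molecules at ωB97M-V/def2-TZVP//B3LYP-D3(BJ)/def2-SVP in the gas phase for the cyanomethyl member, 8.5 kcal/mol, is lower than that for the isobutyl member, 10.1 kcal/mol. Stated as a gap, the barrier in electronic energy above the separated molecules at ωB97M-V/def2-TZVP//B3LYP-D3(BJ)/def2-SVP in the gas phase of the isobutyl member lies 1.6 kcal/mol above that of the cyanomethyl member. The blind forecast of 2.0 kcal/mol for the gap by which the cyanomethyl member would lie below the other, both barriers taken in electronic energy above the separated molecules at ωB97M-V/def2-TZVP//B3LYP-D3(BJ)/def2-SVP in the gas phase, came out 0.4 kcal/mol too large, which counts as a hit.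

What do you find at each transition state? The reacting atoms form a ring of five atoms there: C6, C4, C5, N7 and N9. The varied group stands on C4. The bond to ask about next is C6-C4. C6-C4 at the transition state of the isobutyl member, 2.23 Å, is shorter than that bond at the transition state of the cyanomethyl member, 2.28 Å. And the other new bond? N7-C5 closes the ring at the carbon with the two methyl groups. N7-C5 at the transition state of the isobutyl member, 2.54 Å, is longer than that bond at the transition state of the cyanomethyl member, 2.40 Å.

How far have these bonds come? The bond orders are of Wiberg's kind, in the IAO basis, at B3LYP-D3(BJ)/def2-SVP. Against that measure, the two members are about the same in the share of its change in bond order that C6-C4 has made and the share of its change in bond order that N7-C5 has made, all at the transition state. On the position along the path, the transition state is early in both members.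

Where does the step end? The products are `C[C:5]1(C)[NH:7][N:9]=[CH:6][C@@H:4]1CC#N` and `CC(C)C[C@@H:4]1[CH:6]=[N:9][NH:7][C:5]1(C)C`, each with a five-membered ring running through C5, N7, N9, C6 and C4. The reaction energy in electronic energy between the separate, relaxed molecules of the two sides at ωB97M-V/def2-TZVP//B3LYP-D3(BJ)/def2-SVP in the gas phase for the cyanomethyl member, -68.9 kcal/mol, is lower than that for the isobutyl member, -67.8 kcal/mol. Now take the same two members once more: the barrier in electronic energy above the separated molecules at B3LYP-D3(BJ)/def2-SVP in the gas phase for the cyanomethyl member, 4.7 kcal/mol, is lower than that for the isobutyl member, 6.7 kcal/mol.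

Which of the two distances at the transition state goes with the barrier here?

In this pair the lower barrier in electronic energy above the separated molecules at ωB97M-V/def2-TZVP//B3LYP-D3(BJ)/def2-SVP in the gas phase goes with the shorter N7-C5 distance at the transition state.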